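`CC(C)[C:1]1=[CH:8][C:7](=O)[C:9]1(C)C`

Which bonds change in this ring opening, between which atoms, and what does each molecule carry at those atoms? An isopropyl group sits on C1 and two methyl groups sit on C9 in the reaction as drawn: `CC(C)[C:1]1=[CH:8][C:7](=O)[C:9]1(C)C>>CC(C)[C:1]([CH:8]=[C:7]=O)=[C:9](C)C`. The step drawn here, read from left to right, is an electrocyclic ring opening of a cyclobutenone to a vinylketene. The reactant, `CC(C)[C:1]1=[CH:8][C:7](=O)[C:9]1(C)C`, is the cyclobutenone, a four-membered ring of C1, C8, C7 and C9. C7 is its carbonyl carbon, C8 carries one hydrogen, and C9 is bonded to C1 and to C7 and carries no hydrogen. The double bond of the ring joins C1 and C8. The product, `C[C:9](C)=[C:1]([CH:8]=[C:7]=O)C(C)C`, is the vinylketene, an open chain in which C8 links the ketene unit to C1. C7-C9 breaks, and the ring is open. C7-C8 rises to a double bond, which gives C7 double bonds to oxygen and to C8. C1-C9 rises to a double bond. C8-C1 drops to a single bond. Barriers are told in electronic energy, at B3LYP-D3(BJ)/def2-SVP; a solvent model enters by single points alone, on the geometries optimised in the gas phase; each barrier stands above the reactant at its lowest located minimum. For this step a barrier of 29.0 kcal/mol in the gas phase stands beside one of 30.0 kcal/mol in a conductor-like polarizable continuum model of toluene, and the shift is +1.0 kcal/mol. In the class as counted, 919 steps, eight of ten shifts lie from +0.3 kcal/mol to +1.1 kcal/mol, around a median of +0.8 kcal/mol; this step is one of the counted; it lies within that span. With a further step of the class in view, add 0.8 kcal/mol to the value in the gas phase, and the result estimates that step's barrier in the conductor-like model of toluene; the margin on that is 0.5 kcal/mol (so far does the span reach from its median); the margin speaks of the shift alone and leaves open whether the continuum model is right; the margin of this class is larger than half of its median shift (0.5 kcal/mol against 0.8 kcal/mol): in eight of ten counted steps the barrier shifts the same way, by +0.3 kcal/mol at one end and +1.1 kcal/mol at the other. On the present step 29.0 kcal/mol plus 0.8 kcal/mol comes out at 29.8 kcal/mol; computed in the conductor-like model of toluene, the barrier is 30.0 kcal/mol; the gap, 0.2 kcal/mol, lies inside the margin; the barrier in the gas phase, left as it is, lies 1.0 kcal/mol from the value computed in the conductor-like model of toluene.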